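Two bonds have to be made in `[CH2:6]=[S+:1][O-:5].CC(C)C(=O)[CH:3]=[CH2:7]>>CC(C)C(=O)[C@@H:3]1[CH2:6][S:1][O:5][CH2:7]1`: C6-C3 and O5-C7. C6-S1 drops to a single bond, and C3-C7 drops to a single bond.

Read the partners one at a time. The reactant `[CH2:6]=[S+:1][O-:5]` carries a positive formal charge on S1 and a negative formal charge on O5, and the product carries neither. In `[CH2:7]=[CH:3]C(=O)C(C)C`, C3 bears the ketone carbonyl group, and C7 is the methylene end of the double bond. S1 links C6 and O5 in one partner, while C3 and C7 are neighbours in the other. The two new bonds join these ends, so a five-membered ring closes, running through C3, C6, S1, O5 and C7.

As drawn, from left to right, this step is a 1,3-dipolar cycloaddition of a sulfine (a thiocarbonyl oxide) to an alkene.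

The transition state is endo, with the ketone carbonyl group s-cis to the C3-C7 double bond, and the reacting atoms form a ring of five atoms there. How high does this saddle point lie? That sounds like a question with one answer, yet the height has to be counted from somewhere and worked out by some method. From which starting point is it counted, and how much does the number move when the starting point or the method changes?

The level is ωB97M-V/def2-TZVP//B3LYP-D3(BJ)/def2-SVP in the gas phase and the energies are given in electronic energy, unless something else is named; a barrier is counted from the separated molecules. For this step the calculation arrives at a barrier of 15.7 kcal/mol in electronic energy above the separated molecules at ωB97M-V/def2-TZVP//B3LYP-D3(BJ)/def2-SVP in the gas phase.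

Now the starting point. How far apart do the two zeros lie? Counted from the complex of the two partners the barrier in electronic energy at B3LYP-D3(BJ)/def2-SVP in the gas phase is 7.1 kcal/mol higher than counted from the separated molecules. Keep basis-set superposition in mind: with a double-zeta basis, partners that sit close use each other's basis functions, so the complex and the saddle point both come out a few kcal/mol too low relative to the separated molecules.

What does the climb from that complex come to on the higher-level energies? Here the step shows a barrier of 19.9 kcal/mol in electronic energy above the complex of the two partners at ωB97M-V/def2-TZVP//B3LYP-D3(BJ)/def2-SVP in the gas phase.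

Now the second question. What becomes of the number when the structures stay exactly as they are and only the energy method changes? With the saddle point and the minima on both sides kept as optimised at B3LYP-D3(BJ)/def2-SVP, the barrier in electronic energy above the separated molecules in the gas phase comes to 4.6 kcal/mol at B3LYP-D3(BJ)/def2-SVP, 12.9 kcal/mol at B3LYP-D3(BJ)/def2-TZVP, 7.4 kcal/mol at M06-2X/6-31G(d), 10.0 kcal/mol at ωB97X-D/def2-SVP and 15.7 kcal/mol at ωB97M-V/def2-TZVP.

How large is each shift, taken one method at a time? Going from B3LYP-D3(BJ)/def2-SVP to B3LYP-D3(BJ)/def2-TZVP//B3LYP-D3(BJ)/def2-SVP, in electronic energy in the gas phase, raises the barrier, counted from the separated molecules, by 8.3 kcal/mol. Next comes the second comparison: going from B3LYP-D3(BJ)/def2-SVP to M06-2X/6-31G(d)//B3LYP-D3(BJ)/def2-SVP, in electronic energy in the gas phase, raises the barrier, counted from the separated molecules, by 2.8 kcal/mol. The third runs the same way: going from B3LYP-D3(BJ)/def2-SVP to ωB97X-D/def2-SVP//B3LYP-D3(BJ)/def2-SVP, in electronic energy in the gas phase, raises the barrier, counted from the separated molecules, by 5.4 kcal/mol.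

Where does the step lead once the ring has closed?

The step has a -30.3 kcal/mol reaction energy in electronic energy between the minima at the two ends of the path at ωB97M-V/def2-TZVP//B3LYP-D3(BJ)/def2-SVP in the gas phase.

The path has a -36.4 kcal/mol reaction energy in electronic energy between the minima at the two ends of the path at B3LYP-D3(BJ)/def2-SVP in the gas phase.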